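Notes to self on this step, starting at the reactant end of the path, where the two partners are separate molecules and every bond stands as drawn. The step as drawn is `CC/[CH:2]=[N+:3](/C)[O-:7].C/[CH:8]=[CH:4]/CC#N>>CC[C@@H:2]1[N:3](C)[O:7][C@@H:4](CC#N)[C@@H:8]1C`.

As drawn, from left to right, this step is a 1,3-dipolar cycloaddition of a nitrone to an alkene.

Read the left side. In the nitrone, C2 carries an ethyl group and one hydrogen and is double-bonded to N3. N3 carries a methyl group and the formal plus charge, and O7 is bonded to N3 and has the formal minus charge. In the alkene, C8 and C4 are joined by the double bond. C8 carries a methyl group and one hydrogen. C4 carries one hydrogen and a methylene that leads to the cyano group.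

Now the right side. The product holds a ring of five atoms, running C2, N3, O7, C4, C8 and back to C2. The ethyl group stays on C2, the methyl groups stay on N3 and C8, and the cyano arm stays on C4. The formal charges are gone. Reading the two sides against each other, two bonds form: C2-C8 and O7-C4. C2-N3 drops to a single bond. C8-C4 drops to a single bond. The transition state on this path is exo, and its reacting atoms form a ring of five atoms.

Conventions for the numbers come next. What follows is electronic energy at B3LYP-D3(BJ)/def2-SVP in the gas phase, with each barrier counted from the complex of the two partners, wherever nothing else is named. Bond orders are Wiberg bond orders in the IAO basis.

Take the atom pairs that have to bond, C2 with C8 and O7 with C4: once 2% of the stretch of the path in which the bonds change lies behind, the electronic energy at B3LYP-D3(BJ)/def2-SVP in the gas phase has come to 9.0 kcal/mol above the complex of the two partners; C2-C8 measures 2.75 Å (bond order 0.05), O7-C4 measures 2.57 Å (0.06). Along the path the bonds change in one stage.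

Where does the transition state lie? The transition state comes at 50% of the stretch of the path in which the bonds change.

How far have the bond changes come at that saddle point? Judged by how far the bond changes have come, the transition state is early.

And how high does it stand? The calculation gives a barrier of 21.9 kcal/mol in electronic energy above the complex of the two partners at B3LYP-D3(BJ)/def2-SVP in the gas phase. Beside it goes a barrier of 25.9 kcal/mol in electronic energy above the complex of the two partners at ωB97M-V/def2-TZVP//B3LYP-D3(BJ)/def2-SVP in the gas phase.

Now C2 with C8 and O7 with C4 once more, on the far side of the saddle point: once 97% of the stretch of the path in which the bonds change lies behind, the electronic energy at B3LYP-D3(BJ)/def2-SVP in the gas phase has come to 8.5 kcal/mol below the complex of the two partners; C2-C8 measures 1.63 Å (bond order 0.92), O7-C4 measures 1.58 Å (0.87).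

At 97% of that stretch the path is not yet at its end: the energy there lies 10.1 kcal/mol above the minimum at the product end of the path. For the whole step the calculation has a -18.6 kcal/mol reaction energy in electronic energy between the minima at the two ends of the path at B3LYP-D3(BJ)/def2-SVP in the gas phase.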